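The forecaster could see the drawn structures, the bonds that change, the level of theory and the medium. It could see no energy, no length, no charge and no bond order from the calculation. As a synthetic chemist I start from the same drawing.

The reaction as drawn is `[CH:1]#[N+:7][CH2-:4].C[C:8](C)=[CH:6]C1CC1>>C[C:8]1(C)[CH:1]=[N:7][CH2:4][C@@H:6]1C1CC1`.

The step drawn here, read from left to right, is a 1,3-dipolar cycloaddition of a nitrile ylide to an alkene.

Partner A is `[CH:1]#[N+:7][CH2-:4]`, which bears C1, C4 and N7, and partner B is `C[C:8](C)=[CH:6]C1CC1`, which bears C6 and C8.

In partner A, C1 is the carbon that bears one hydrogen and is triple-bonded to N7. N7 carries the formal positive charge, and C4 is a methylene end with the formal negative charge. In partner B, C8 carries the two methyl groups and is double-bonded to C6, which carries one hydrogen and the cyclopropyl group. Two bonds must form, C1-C8 and C4-C6, and the C8-C6 double bond drops to a single bond. The product is a five-membered ring that holds one nitrogen and a carbon-nitrogen double bond.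

The forecaster reasoned that C4 would act as the nucleophilic carbanion end of partner A and that C1 would carry electrophilic, carbene-like character, a polarity that is probably mistaken, as the nucleophilic end of this nitrile ylide is usually taken to be C1. It argued that the doubly methylated carbon C8 would best carry developing positive character. It expected C4 to attach to C6 on that account, which runs the polarity argument backwards, since a nucleophilic C4 would pair with a positive C8. The forecaster thought the two methyl groups on C8 would be the main obstacle and would push the forming C1-C8 bond out to a longer distance. It expected C4-C6 to be the shorter of the two forming bonds at the transition state, with C1-C8 the longer.

For the barrier, the forecaster judged that partner A would need little distortion to reach the transition geometry. It reasoned that the alkyl groups on partner B would raise the barrier by a moderate amount. From these two points it inferred a figure for the barrier.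

The forecaster reasoned that trading pi bonds for sigma bonds would make the step strongly exothermic. It concluded that the transition state should therefore come early, with long forming bonds.

Now to the calculation, starting with the energies. Unless something else is named, barriers are counted from the separated molecules and given in electronic energy with zero-point energy, in the gas phase, at ωB97M-V/def2-TZVP//B3LYP-D3(BJ)/def2-SVP.

Across the whole step the calculation finds a reaction energy of -67.8 kcal/mol in electronic energy with zero-point energy between the separate, relaxed molecules of the two sides at ωB97M-V/def2-TZVP//B3LYP-D3(BJ)/def2-SVP in the gas phase.

The climb to the saddle point has two parts, the cost of reshaping each partner and what the reshaped partners give back when they meet. The 12.7 kcal/mol of electronic energy to distort partner A, the 7.8 kcal/mol of electronic energy to distort partner B and the electronic interaction energy of -11.6 kcal/mol between them add up to the barrier of 8.9 kcal/mol in electronic energy above the separated molecules at B3LYP-D3(BJ)/def2-SVP in the gas phase.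

The working figure for the step is a barrier that comes to 12.6 kcal/mol in electronic energy with zero-point energy above the separated molecules at ωB97M-V/def2-TZVP//B3LYP-D3(BJ)/def2-SVP in the gas phase.

The blind forecast of 12.0 kcal/mol for the barrier in electronic energy with zero-point energy above the separated molecules at ωB97M-V/def2-TZVP//B3LYP-D3(BJ)/def2-SVP in the gas phase came out 0.6 kcal/mol too low, which counts as a hit.

Next comes the geometry of the two new ring bonds. The new bond at C8 shows up at two points of the path, with C1-C8 measuring 1.52 Å at the product end of the path and C1-C8 measuring 2.40 Å at the transition state.

The forecast of 2.50 Å for C1-C8 came out 0.10 Å too long, which counts as a hit.

The other new bond, at C6, gives C4-C6 measuring 1.55 Å at the product end of the path and C4-C6 measuring 2.45 Å at the transition state.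

The forecast of 2.22 Å for C4-C6 came out 0.23 Å too short.

The orbitals of the separate partners come next. The gap from the HOMO of partner A to the LUMO of partner B at B3LYP-D3(BJ)/def2-SVP, 6.4 eV, is larger than the gap from the HOMO of partner B to the LUMO of partner A at B3LYP-D3(BJ)/def2-SVP, 5.5 eV.

Bond orders are Wiberg bond orders in the IAO basis and charges are IAO charges, at B3LYP-D3(BJ)/def2-SVP.

Electrons do move between the two molecules on the way up: partner A has given up 0.06 e of charge at the transition state.

The optimised saddle point shows a C1-C8 bond order of 0.24 at the transition state and a C4-C6 bond order of 0.25. Of the bonds already present, the double bond of partner B stands at a C8-C6 bond order of 1.59 and the link from nitrogen to the methylene end of partner A stands at an N7-C4 bond order of 1.45.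

On average the two forming bonds stand at 25% of their change in bond order.

The two forming bonds have a synchronicity of 0.99 at the transition state, and along the path the bonds change in one stage.

As for the position of the saddle point on the path, the blind forecast that the transition state would be early holds: the saddle point is early.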